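Two bonds change in `CCCC[CH2:1][N+:2]#[C-:9]>>CCCC[CH2:1][C:9]#[N:2]`: C1-C9 forms and C1-N2 breaks. The step drawn here, read from left to right, is a rearrangement of an isocyanide to a nitrile. Left side first: `[C-:9]#[N+:2][CH2:1]CCCC` is pentyl isocyanide, a straight chain of five carbons ending in the methylene carbon C1. C1 bears two hydrogens and a butyl chain, and its fourth bond goes to N2. N2 has a formal positive charge and a triple bond to the terminal C9, which has a formal negative charge and no other partner. Right side: `CCCC[CH2:1][C:9]#[N:2]` is hexanenitrile, with C1 bonded to C9 and C9 triple-bonded to N2. Here N2 is the terminal atom, with no other partner. N2 and C9 carry no formal charge on this side.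

Reaction energies are differences between the reactant and the product, each at its lowest located minimum; the geometries come from B3LYP-D3(BJ)/def2-SVP and stay the same at both levels; the energies are electronic, in the gas phase. The reaction energy of this step is -20.0 kcal/mol at B3LYP-D3(BJ)/def2-SVP, -20.5 kcal/mol at ωB97M-V/def2-TZVP, a shift of -0.5 kcal/mol. Within the class, over 192 counted steps, the shift has its median at -0.5 kcal/mol; -0.6 kcal/mol to -0.3 kcal/mol holds eight of ten; this step is among those counted and lies inside that span. For a further step of this class, take 0.5 kcal/mol off its reaction energy at B3LYP-D3(BJ)/def2-SVP to estimate the one at ωB97M-V/def2-TZVP, usually to within 0.2 kcal/mol, as far as that span reaches from the median; that margin is on the change of level alone. On this step -20.0 kcal/mol less 0.5 kcal/mol gives -20.5 kcal/mol, which is the value computed at ωB97M-V/def2-TZVP to the tenth.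

How often such an estimate holds was counted on some computed cases of the class; for further cases it may hold less often.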